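`C[C@H:1]1C[N:6]=[CH:9]O1`

Two bonds to hydrogen carry this step: C1-H1 breaks and N6-H1 forms. In the reactant `C[C@H:1]1C[N:6]=[CH:9]O1`, C1 is a ring carbon that bears a methyl group, the hydrogen H1 and the ring oxygen. N6 stands across the five-membered ring, joined to C1 through one methylene carbon and doubly bonded to C9, which in turn is bonded to the ring oxygen. In the product `C[C:1]1=[O+][CH-:9][NH:6]C1`, the former H1 is on N6. C1 is now drawn with a double bond to a positively charged oxygen, and C9 carries a formal negative charge. N6-C9 drops to a single bond. At the saddle point the reacting atoms form a ring of four atoms.

The saddle point and the minima on both sides were optimised at B3LYP-D3(BJ)/def2-SVP, and every other level enters as a single point on those geometries. On the convention for energies, unless something else is named, an energy here is an electronic energy at B3LYP-D3(BJ)/def2-SVP in the gas phase, and a barrier is counted from the minimum at the reactant end of the path. How does the barrier respond when the level is changed? What does the dispersion term contribute? How high is the barrier at each level?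

The dispersion term comes first: at B3LYP-D3(BJ)/def2-SVP, in electronic energy, the D3(BJ) dispersion term moves the barrier, counted from the minimum at the reactant end of the path, by 0.2 kcal/mol, which counts as about the same. For the next level, the calculation gives that going from B3LYP-D3(BJ)/def2-SVP to M06-2X/def2-TZVP//B3LYP-D3(BJ)/def2-SVP, in electronic energy in the gas phase, raises the barrier, counted from the minimum at the reactant end of the path, by 3.3 kcal/mol. For the remaining one, it gives that going from B3LYP-D3(BJ)/def2-SVP to ωB97M-V/def2-TZVP//B3LYP-D3(BJ)/def2-SVP, in electronic energy in the gas phase, raises the barrier, counted from the minimum at the reactant end of the path, by 2.6 kcal/mol.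

Then come the barriers themselves, in the same order of levels. According to the calculation, the barrier in electronic energy above the minimum at the reactant end of the path in the gas phase, always with the saddle point and the minima on both sides as optimised at B3LYP-D3(BJ)/def2-SVP, comes to 81.1 kcal/mol at B3LYP-D3(BJ)/def2-SVP, 81.0 kcal/mol at B3LYP/def2-SVP, 84.4 kcal/mol at M06-2X/def2-TZVP and 83.8 kcal/mol at ωB97M-V/def2-TZVP.

The remaining question is where the product lies relative to the reactant. At the geometry's own level the calculation gives a reaction energy in electronic energy between the minima at the two ends of the path at B3LYP-D3(BJ)/def2-SVP in the gas phase that comes to 63.0 kcal/mol. With the dispersion term left out it gives a reaction energy in electronic energy between the minima at the two ends of the path at B3LYP/def2-SVP//B3LYP-D3(BJ)/def2-SVP in the gas phase that comes to 62.7 kcal/mol. The next single point gives a reaction energy in electronic energy between the minima at the two ends of the path at M06-2X/def2-TZVP//B3LYP-D3(BJ)/def2-SVP in the gas phase that comes to 70.2 kcal/mol. The final single point gives a reaction energy in electronic energy between the minima at the two ends of the path at ωB97M-V/def2-TZVP//B3LYP-D3(BJ)/def2-SVP in the gas phase that comes to 71.0 kcal/mol.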